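In `CC[N+:4](=[CH2:5])[O-:9].COC(=O)OC[C:3]#[CH:7]>>CC[N:4]1[CH2:5][CH:7]=[C:3](COC(=O)OC)[O:9]1`, N4 of the nitrone bears an ethyl group and a formal positive charge; it is bonded to O9, which carries a formal negative charge, and double-bonded to the methylene carbon C5. The step drawn here, read from left to right, is a 1,3-dipolar cycloaddition of a nitrone to an alkyne. The alkyne is terminal: C7 carries one hydrogen, and C3 carries a methylene group whose oxygen belongs to a methyl carbonate. Two bonds form: C5-C7 joins the methylene end of the nitrone to the hydrogen-bearing alkyne carbon, and O9-C3 joins the nitrone oxygen to the carbon bearing the carbonate side chain. C5-N4 drops to a single bond, and C7-C3 drops from a triple to a double bond. At the saddle point, N4, C5, C7, C3 and O9 form a ring of five atoms. The product carries no formal charges, and its double bond C7-C3 bears the carbonate side chain on C3, next to O9. One level serves throughout, B3LYP-D3(BJ)/def2-SVP, and the energies are electronic; the geometries are those optimised in the gas phase, and a solvent model enters by single-point energies on them; each barrier stands above the separated molecules. This step's barrier stands at 4.0 kcal/mol in the gas phase and at 8.2 kcal/mol in a conductor-like polarizable continuum model of acetonitrile, a shift of +4.2 kcal/mol with the change of medium. With 473 steps of this class counted, the shifts centre on a median of +3.8 kcal/mol, with eight of ten inside +2.3 kcal/mol to +5.1 kcal/mol; this step, itself counted, lies within that span. When a further step of the class is taken up, the barrier in the conductor-like model of acetonitrile is estimated as the one in the gas phase plus 3.8 kcal/mol, in most cases within 1.5 kcal/mol, the span's greatest distance from the median; what the margin covers is the shift's spread among the counted steps, not a model's error. For the step at hand, 4.0 kcal/mol plus 3.8 kcal/mol gives 7.8 kcal/mol; computed in the conductor-like model of acetonitrile, the barrier is 8.2 kcal/mol; the gap, 0.4 kcal/mol, lies inside the margin; had nothing been added, 4.2 kcal/mol would lie between the two.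

How often such an estimate holds was counted on some computed cases of the class; for further cases it may hold less often.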